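The drawn reaction joins two molecules: `c1cccc2c1sc(n2)NC(/[CH:8]=[CH:1]/c1c(n(c2ncccc21)C)-c1ccccc1)=O.[CH:9]1[CH:5]=[CH:3]C[CH:4]=1>>c1(ccccc1)-c1n(C)c2c(c1[C@@H:1]1[C@H:3]3C[C@H:4]([CH:9]=[CH:5]3)[C@H:8]1C(=O)Nc1nc3c(cccc3)s1)cccn2`. In the first molecule, C1 is bonded to a carbon of the fused ring system and C8 to the carbonyl carbon of the amide, and a double bond joins C1 and C8. In the cyclopentadiene, double bonds join C3 to C5 and C9 to C4, and a methylene carbon links C3 and C4.

What changes between the two sides? C1-C3 forms and C8-C4 forms. C1-C8 turns into a single bond, C3-C5 and C9-C4 drop to single bonds, and C5-C9 becomes a double bond. Read left to right, the step is a Diels-Alder reaction.

What can be reasoned from the drawings? The forecaster had the drawings, the bonds that change, the method and what was asked, but no number.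

How high should the barrier be? The forecaster thought the amide carbonyl would activate the alkene only moderately. It reasoned that the ring system on the amide nitrogen would restore part of the acceptor strength. It argued that conjugation of the alkene with the ring at C1 would be partly given up and would raise the barrier. Contact between the large ring surfaces should work the other way. The forecaster judged these effects together and gave one figure for the barrier.

How should the two new bonds compare at the transition state? The forecaster reasoned that the carbonyl would polarise the alkene and make C1 the electrophilic end. It expected C1-C3 to be the shorter bond and C8-C4 the longer one. Stabilisation of the alkene by the aryl group should reduce that gap somewhat.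

How high is the barrier in the calculation?

The source of energies and geometries is a neural network potential, OrbMol v2. The potential approximates ωB97M-V/def2-TZVPD. Energies and geometries both carry a correction from a small network taught on related steps at the potential's target DFT level. The measure is gas-phase electronic energy, from the separated molecules. The step comes with an activation barrier of 15.8 kcal/mol. The blind forecast of 15.0 kcal/mol for the barrier lies 0.8 kcal/mol under the calculated value. The path started from a single initial conformer.

How do the two sides of the step compare? The calculation reports an energy of reaction of -28.7 kcal/mol between the isolated, relaxed molecules of both sides.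

How far have the bonds changed at the transition state? Wiberg bond orders and charges are from GFN2-xTB. The new bonds appear as C1-C3 with a bond order of 0.31 at the transition state and C8-C4 with a bond order of 0.34. The alkene of the substrate has C1-C8 with a bond order of 1.41. The diene unit has C3-C5 with a bond order of 1.46, C5-C9 with a bond order of 1.41 and C9-C4 with a bond order of 1.44.

What remains is the question of distance. The finished new bonds show C1-C3 of length 1.57 Å at the path's end and a C8-C4 distance of 1.55 Å at the product end of the path. The saddle point shows C1-C3 measuring 2.23 Å. The forecast of 2.16 Å for C1-C3 is 0.07 Å shorter than the calculated value. Its other new bond comes out with C8-C4 of length 2.16 Å at the transition state. The guess of 2.34 Å for C8-C4 is 0.18 Å longer than the calculated value. The expectation that C1-C3 would be the shorter of the two new bonds did not hold. The carbonyl group on the alkene lies away from the diene (exo), and the other approach is not told here.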